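Which bonds change in the step `C[CH:3]=[O:7].N[CH:9]=O>>C[CH:3]([OH:7])[C:9](N)=O`, and how far and which way is its barrier corrected? The bonds change in a ring of four reacting atoms at the saddle point: C3, C9, H9 and O7. What changes in this step is this: a carbon-carbon bond forms, a hydrogen-oxygen bond forms, a carbon-hydrogen bond breaks and a carbon-oxygen double bond becomes a single bond; the class of this step holds steps that start from two molecules, taken from a public data set and computed anew, that share one pattern of such changes with it. The sorting looks at the changing bonds and at which of them share an atom, at nothing beyond in the molecules; the members hold up to 10 non-hydrogen atoms. Acetaldehyde, `C[CH:3]=[O:7]`, is one molecule: its carbonyl carbon C3 bears a methyl group and a hydrogen atom and is double-bonded to O7. Formamide, `N[CH:9]=O`, is the other: its carbonyl carbon C9 bears an amino group, a doubly bonded oxygen atom and H9. The new bond C3-C9 forms between the two carbonyl carbons. C9-H9 breaks, and O7-H9 forms on the oxygen atom of the other molecule. C3-O7 drops to a single bond. The product, `C[CH:3]([OH:7])[C:9](N)=O`, has a new carbon-carbon bond and a new hydroxyl group: C3 now bears the methyl group, its hydrogen atom, the hydroxyl oxygen O7 and C9, and C9 bears C3 in place of H9, as the carbon of an amide group. The two barriers are taken from the separated molecules; one level serves throughout, B3LYP-D3(BJ)/def2-SVP in the gas phase, for geometries and harmonic frequencies too; in this class two molecules meet at the saddle point. A barrier with zero-point energy is the electronic barrier plus the change in the energy that vibrations retain at absolute zero. A correction of -1.0 kcal/mol leads from this step's barrier of 73.1 kcal/mol in electronic energy to 72.1 kcal/mol with zero-point energy. Four in five of 86 counted steps of the class show a correction from -2.9 kcal/mol to -1.0 kcal/mol, median -2.0 kcal/mol; this step's correction lies at the upper end of that range. The rule to carry over: electronic barrier less 2.0 kcal/mol gives the barrier with zero-point energy, within 1.0 kcal/mol for at least four in five counted steps. 73.1 kcal/mol less 2.0 kcal/mol leaves 71.1 kcal/mol; computed: 72.1 kcal/mol; the gap, 1.0 kcal/mol, lies inside the margin.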